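`Cn1c(NC(c2cc(c(C)cc2)NC(=O)c2[c:4]([n:7](-[c:6]3[cH:3]ccc[c:1]3[F:2])[n:5]c2)[NH2:9])=O)ccn1`
`c1cc(C(C)(C)C)cc[c:11]1-[n:16]1[c:17](-[c:12]2[cH:10]ccn[c:14]2N)[n:13]c2cc(Br)cnc21`

The part that moves in each case is the single bond joining a five-membered ring to a six-membered ring: N7-C6 in `Cn1c(NC(c2cc(c(C)cc2)NC(=O)c2[c:4]([n:7](-[c:6]3[cH:3]ccc[c:1]3[F:2])[n:5]c2)[NH2:9])=O)ccn1`, molecule A, and C17-C12 in `c1cc(C(C)(C)C)cc[c:11]1-[n:16]1[c:17](-[c:12]2[cH:10]ccn[c:14]2N)[n:13]c2cc(Br)cnc21`, molecule B. In each the step is the passage of two linked aromatic rings through a common plane. The drawings share much at this bond, for each five-membered ring holds a pair of nitrogen atoms, each six-membered ring is aromatic, and each axis has an amino group on a neighbouring atom. Both geometries and energies were obtained with a neural network potential, OrbMol v2. The differences lie in the ends of the axis. In molecule A it runs from a ring nitrogen to a carbon of a benzene ring, and the amino group stands on the five-membered ring. In molecule B it joins carbon to carbon, the five-membered ring is fused to a pyridine ring, and the amino group stands on a second pyridine ring, the one that turns.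

Molecule A comes first. Of the four atoms beside the axis of molecule A, C4 bears an amino group, N5 is bare, C1 bears a fluorine and C3 bears a hydrogen. The five-membered ring also carries an amide group on the carbon next to C4, and that group leads away to the rest of the molecule. Going through the plane brings C4 of molecule A past C3 and N5 past C1. Before the turn the twist of one ring against the other of molecule A is about 65°, at the transition state 9°, after the turn about 70°. The torsion C4-N7-C6-C1 of molecule A measures 169° at the saddle. Where C4 of molecule A passes C3, H9···H3 closes to 1.84 Å in the transition state. At the saddle point, where N5 of molecule A meets C1, N5···F2 is down to 2.56 Å. Before the turn the angle N7-C6-C3 of molecule A is 121°, at the transition state 122°, after the turn 121°. N7-C6 of molecule A stays at 1.42 Å throughout. The potential was fitted to ωB97M-V/def2-TZVPD.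

Molecule B follows. Next to the axis of molecule B, C14 bears an amino group, C10 bears a hydrogen, N16 bears an aryl ring and N13 is bare. The ring on N16 is a benzene ring with a tertiary butyl group opposite C11, and the fused pyridine ring bears a bromine atom. Going through the plane brings N16 of molecule B past C10 and N13 past C14. At the transition state the twist about C17-C12 of molecule B comes to 0°; it is about 35° before the turn and about 35° after the turn. The group joined through C11-N16 of molecule B turns as well. Where N16 of molecule B passes C10, C11···H10 closes to 2.28 Å at the saddle point.

The energies come last, one set for each turn just traced. Gas-phase electronic energy is meant, counted from the starting form. The computation returns a barrier of 9.3 kcal/mol for molecule A and a 2.1 kcal/mol barrier for molecule B. A single starting conformer stands behind each barrier. End minus start of molecule A is 0.5 kcal/mol, too little to call one the lower. A single way over the top was computed for each molecule, and more may exist. The end minus the start of molecule B is 0.1 kcal/mol, too little to call one the lower. The barrier of molecule A is 7.2 kcal/mol higher than that of molecule B. The two axes stand in different ring frameworks, with a fused pair of rings in molecule B alone and a fluorine atom in molecule A alone. These are different molecules, so a gap in barrier need not come from the axis alone.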